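`[CH2:1]=[N+:7]=[N-:8].C/[CH:6]=[N:5]/c1ccc([N+](=O)[O-])cc1`

A methyl group sits on C6 and a para-nitrophenyl group on N5, while C1 is a methylene end with two hydrogens and N8 is a bare nitrogen end, in the reaction as drawn: `[CH2:1]=[N+:7]=[N-:8].C/[CH:6]=[N:5]/c1ccc([N+](=O)[O-])cc1>>C[C@H:6]1[CH2:1][N:7]=[N:8][N:5]1c1ccc([N+](=O)[O-])cc1`. As drawn, from left to right, this step is a 1,3-dipolar cycloaddition of a diazo compound to an imine.

What are the molecules on the left? `[CH2:1]=[N+:7]=[N-:8]` is diazomethane, a chain of three atoms, C1, N7 and N8, with a formal positive charge on N7 and a formal negative charge on N8. `C/[CH:6]=[N:5]/c1ccc([N+](=O)[O-])cc1` is the imine, with its double bond between C6 and N5; a nitro group stands para to N5 on the benzene ring.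

What stands on the right? `C[C@H]1CN=NN1c1ccc([N+](=O)[O-])cc1` is one molecule with a ring of five atoms, two carbons and three nitrogens, and the three nitrogens lie in an unbroken row.

Which bonds are new? Two bonds form: C1-C6 joins the carbon end of the diazo chain to the imine carbon, and N8-N5 joins the nitrogen end of that chain to the imine nitrogen.

Which bonds are gone? None breaks as drawn. C1-N7 drops to a single bond, and C6-N5 drops to a single bond. The formal charges on N7 and N8 are absent on the product side.

What has become of the imine carbon? C6 is drawn as a stereocentre on the product side, with one configuration specified.

Throughout this class two molecules become one; the level is B3LYP-D3(BJ)/def2-SVP in the gas phase, for geometries and harmonic frequencies too; a reaction energy here is the product side's energy less the reactant side's, taken between the separate, relaxed molecules of the two sides; each species counts as an ideal gas at 1 atm, 298.15 K. A correction of +18.5 kcal/mol leads from this step's reaction energy of -27.5 kcal/mol in electronic energy to -9.0 kcal/mol in free energy. The entropy term alone comes to +14.2 kcal/mol: the product is one molecule where two moved and turned freely, and that motion is now vibration; the rest of the correction, +4.3 kcal/mol, is zero-point energy and thermal enthalpy. Leaving the class aside and counting all 22,021 computed steps in which two molecules become one, none larger than 28 non-hydrogen atoms, the correction has a median of +18.1 kcal/mol, and four in five lie between +16.1 kcal/mol and +19.7 kcal/mol; without a class to go by, the estimate is the electronic reaction energy plus 18.1 kcal/mol, give or take 2.0 kcal/mol. That count is mostly of cycloadditions, though, and a whole class of any kind can lie outside its margin, often at about 15 kcal/mol. In this one class 68 steps are counted: median correction +18.6 kcal/mol, four fifths of them between +17.5 kcal/mol and +19.5 kcal/mol; this step lies inside that range. The class's rule gives a further step's reaction energy in free energy as its electronic reaction energy plus 18.6 kcal/mol, give or take 1.1 kcal/mol (how far that range reaches from its median); neither margin says how accurate a reaction energy is at this level: each measures the spread of the correction. For this step the count of molecules alone leads to -9.4 kcal/mol, the calculation to -9.0 kcal/mol: a gap of 0.4 kcal/mol, inside the count's margin of 2.0 kcal/mol. The class's rule on this step: -27.5 kcal/mol plus 18.6 kcal/mol gives -8.9 kcal/mol, 0.1 kcal/mol from the computed -9.0 kcal/mol, inside the class's margin of 1.1 kcal/mol; of the two the class's rule lands nearer.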